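Look at what sits on the reacting atoms in `COC(=O)C[S@:2](=[O:4])[S:9][CH3:8]>>COC(=O)C[S:2][OH:4].[S:9]=[CH2:8]`: S2 carries the doubly bonded O4, S9 and a methylene carbon that leads on to a methyl ester group, while S9 carries C8, a methyl carbon with H8 as one of its three hydrogens. The step drawn here, read from left to right, is a syn elimination of a thiosulfinate over five centres, giving a thiocarbonyl compound and a sulfenic acid. Which molecule is which? On the left stands the thiosulfinate `COC(=O)C[S@:2](=[O:4])[S:9][CH3:8]`, with S2 drawn as a stereocentre; on the right stand the sulfenic acid `COC(=O)C[S:2][OH:4]` and thioformaldehyde `[CH2:8]=[S:9]`. And what happens to the bonds? H8 passes from C8 to O4: H8-C8 breaks and H8-O4 forms. S9-S2 breaks, and that parts the two products. C8-S9 rises to a double bond, and S2-O4 drops to a single bond. The barriers told here are electronic energies, all at B3LYP-D3(BJ)/def2-SVP; barriers are heights above the reactant at its lowest located minimum; the structures are the gas-phase ones throughout, and a solvent model is laid on them in single-point calculations. This step's barrier stands at 16.8 kcal/mol in the gas phase and at 17.7 kcal/mol in a conductor-like polarizable continuum model of acetonitrile; that makes a shift of +0.9 kcal/mol. With 89 steps of this class counted, the median of the shifts is +0.9 kcal/mol, and +0.1 kcal/mol to +1.5 kcal/mol is the span of eight in ten; this step is one of the counted; it lies within that span. Turning to a further step of this class, its barrier in the gas phase plus 0.9 kcal/mol stands for the one in the conductor-like model of acetonitrile, in most cases within 0.8 kcal/mol, the farthest that the span runs from its median; the margin speaks of the shift alone and leaves open whether the continuum model is right; at 0.8 kcal/mol the margin is over half of the median's 0.9 kcal/mol: the rule says which way the barrier shifts rather than how far. Put to this step, the rule gives 16.8 kcal/mol plus 0.9 kcal/mol, or 17.7 kcal/mol: to the tenth the barrier computed in the conductor-like model of acetonitrile; the barrier in the gas phase, left as it is, lies 0.9 kcal/mol from the value computed in the conductor-like model of acetonitrile.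

How often such an estimate holds was counted on some computed cases of the class; for further cases it may hold less often.

Oxidised sulfur needs a larger basis than def2-SVP. With the geometries unchanged, a better level, ωB97M-V/def2-TZVP, gives this step a gas-phase barrier of 28.0 kcal/mol.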